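The forecaster could see the structures, the bonds that change, the level and the medium, and it could see no number of the calculation. The step as drawn is `COC[NH2+:9][BH3-:7].c1csc([CH:2]=[O:8])c1>>COC[NH:9][BH2:7].c1csc([CH2:2][OH:8])c1`. The step drawn here, read from left to right, is a transfer of two hydrogens from an amine borane to a carbonyl group. Partner A is `[BH3-:7][NH2+:9]COC`, which bears H7, H9, B7 and N9, and partner B is `[O:8]=[CH:2]c1cccs1`, which bears C2 and O8.

Which bonds are at stake? In the drawing, N9 carries the methoxymethyl group and a formal positive charge, B7 carries a formal negative charge, and C2 is bonded to the thiophene ring. B7-H7 and H9-N9 break, H7-C2 and H9-O8 form, and C2-O8 drops to a single bond.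

How high should the climb be? The forecaster reasoned that the methoxymethyl group would make H9 more acidic and ease the proton half. It reasoned that the same group would drain electron density from nitrogen and boron, which would leave H7 a poorer hydride. The forecaster argued that conjugation with the thiophene ring would stabilise the aldehyde and leave C2 a weaker hydride acceptor than an aliphatic aldehyde carbon. The forecaster concluded that these effects would push the barrier up from that of the simplest amine borane with formaldehyde.

What should the saddle point look like? The forecaster judged the boron-hydrogen bond to be the weak, polarizable one. It reasoned that O8 would become strongly basic only once C2 had accepted charge. The forecaster expected B7-H7 to stretch strongly and H9-N9 to stretch less. The forecaster expected the transition state to be central once the advanced half and the early half were averaged.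

Now to the calculation, and to the height of the climb. Energies are given in electronic energy at ωB97M-V/def2-TZVP//B3LYP-D3(BJ)/def2-SVP in the gas phase and a barrier is counted from the separated molecules, unless something else is named. For this step the calculation gives a 7.4 kcal/mol barrier above the separated molecules, in electronic energy at ωB97M-V/def2-TZVP//B3LYP-D3(BJ)/def2-SVP in the gas phase. The blind forecast of 22.0 kcal/mol for the barrier in electronic energy above the separated molecules at ωB97M-V/def2-TZVP//B3LYP-D3(BJ)/def2-SVP in the gas phase lies 14.6 kcal/mol over the calculated value.

Where do the two sides end up? The step comes with a reaction energy of -19.3 kcal/mol between the separate, relaxed molecules of the two sides, in electronic energy at ωB97M-V/def2-TZVP//B3LYP-D3(BJ)/def2-SVP in the gas phase.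

What does it cost to bring the two molecules into shape for the encounter? The electronic distortion energy of partner B at B3LYP-D3(BJ)/def2-SVP in the gas phase, 16.0 kcal/mol, is smaller than that of partner A, 24.5 kcal/mol. Against these costs stands an electronic interaction energy of -39.8 kcal/mol between the two distorted partners at the transition state at B3LYP-D3(BJ)/def2-SVP in the gas phase.

Which way does charge move between the partners? The charges are IAO charges and the bond orders are of Wiberg's kind, in the IAO basis, at B3LYP-D3(BJ)/def2-SVP. Partner A has given up 0.30 e of charge at the transition state, and partner B has taken up 0.30 e of charge at the transition state. The frontier orbitals belong beside this: the gap from the HOMO of partner A to the LUMO of partner B at B3LYP-D3(BJ)/def2-SVP, 5.4 eV, is smaller than the gap from the HOMO of partner B to the LUMO of partner A at B3LYP-D3(BJ)/def2-SVP, 7.5 eV. On the boron atom the path carries B7 with a charge of -0.36 e at the reactant end of the path and then B7 with a charge of -0.16 e at the transition state. On the migrating hydrogen it carries H7 with a charge of -0.05 e at the reactant end of the path and then H7 with a charge of 0.06 e at the transition state.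

What kind of path joins the two sides? The path has a single stage, and it passes through a saddle point with a single imaginary frequency of 803i cm-1.

What lengths does that saddle point have? On the boron side the path opens with B7-H7 measuring 1.23 Å at the reactant end of the path and then passes through B7-H7 measuring 1.39 Å at the transition state. The forecast of 1.40 Å for B7-H7 is 0.01 Å longer than the calculated value and counts as a hit. On the nitrogen side it opens with H9-N9 measuring 1.03 Å at the reactant end of the path and then passes through H9-N9 measuring 1.17 Å at the transition state. The forecast of 1.20 Å for H9-N9 is 0.03 Å longer than the calculated value and counts as a hit.

And where the hydrogens arrive? At C2 the optimised path passes through H7-C2 measuring 1.36 Å and ends with H7-C2 measuring 1.11 Å at the product end of the path. At O8 it passes through H9-O8 measuring 1.33 Å at the transition state and ends with H9-O8 measuring 0.97 Å at the product end of the path.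

How far has each bond come at the saddle point? The bonds that break show B7-H7 with a bond order of 0.47 at the transition state and H9-N9 with a bond order of 0.57. The bonds that form show H7-C2 with a bond order of 0.46 and H9-O8 with a bond order of 0.32. Beside these stand C2-O8 with a bond order of 1.31 and B7-N9 with a bond order of 0.93. Measured as progress, B7-H7 stands at 52% of its change in bond order, and H7-C2 stands at 49% of its change in bond order. On the other hydrogen, H9-N9 stands at 33% of its change in bond order, and H9-O8 stands at 34% of its change in bond order. The four forming and breaking bonds have made 42% of their change in bond order on average. The blind forecast that the transition state would be central holds: the transition state is central.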